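Bonds to settle in `CCC/[C:7](C)=[S+:6]/[O-:5].CC(C)[C:1]#[CH:8]>>CCC[C@@:7]1(C)[S:6][O:5][CH:8]=[C:1]1C(C)C`: C7-C1 and O5-C8 form, and no bond breaks outright.

The left partner is a three-atom chain of C7, S6 and O5, with C7 double-bonded to a positive S6 and S6 single-bonded to a negative O5. Besides S6, C7 carries a methyl group and a propyl group. The right partner is a terminal alkyne: C1 carries the isopropyl group, C8 carries one hydrogen, and C1-C8 is the triple bond between them.

Now walk the new bonds through. The ends of the chain are C7 and O5, and the alkyne offers C1 and C8, so each end of the chain picks up one alkyne carbon. The pairing as drawn is specific: C7 goes to the substituted carbon C1, and O5 goes to the hydrogen-bearing carbon C8. S6, in the middle, gets no new bond. C7-S6 drops to a single bond. C1-C8 drops to a double bond.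

The drawn product is a ring of five atoms, running C7, S6, O5, C8, C1 and back to C7. The formal charges on S6 and O5 are gone in it. C7 now has four different groups on it, namely methyl, propyl, S6 and C1, and the product is drawn as one configuration at that centre. C1 still holds the isopropyl group and C8 its hydrogen, so the ring double bond stands between those two carbons.

At the saddle point the reacting atoms C7, S6, O5, C8 and C1 form a ring of five atoms. How high is that saddle point?

Each number in a solvent rests on single points at the gas-phase geometries, in electronic energy at B3LYP-D3(BJ)/def2-SVP, and is set against the gas phase; the barrier is counted from the complex of the two partners; up to 0.5 kcal/mol counts as about the same.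

For this step the calculation finds a barrier of 22.5 kcal/mol in the gas phase.

Acetonitrile raises the barrier by 2.2 kcal/mol in the conductor-like model and raises it by 1.8 kcal/mol in SMD.

Toluene raises the barrier by 1.1 kcal/mol in the conductor-like model and raises it by 0.9 kcal/mol in SMD.

Acetonitrile leaves the barrier 1.1 kcal/mol above where toluene leaves it, both in the conductor-like model.

By charge is meant the IAO charge.

The labelled atoms are C7, S6 and O5 of the chain and C1 and C8 of the alkyne; at them C7-C1 and O5-C8 form, C7-S6 drops to a single bond and C1-C8 drops to a double bond.

The labelled atoms bear 0.46 e less charge, whatever its sign, at the transition state than at the reactant end of the path.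

Take 100 steps computed alike whose labelled atoms bear over 0.10 e less charge, signs aside, at the transition state: acetonitrile in the conductor-like model lowers the barrier in 31 of them, leaves it about the same in 35 and raises it in 34; this step is among the 34 with the higher barrier; in SMD acetonitrile raises this step's barrier. A basis as small as def2-SVP describes oxidised sulfur poorly. With the geometries unchanged, a better level, ωB97M-V/def2-TZVP, gives this step a gas-phase barrier of 30.6 kcal/mol.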